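`FC(F)(F)[C:9]#[N+:5][S-:1].C/[CH:3]=[N:6]/c1ccc(F)cc1`

Start with the groups, as drawn: a trifluoromethyl group on C9, the carbon end of the nitrile sulfide; a methyl group and one hydrogen on C3, the carbon of the imine; a para-fluorophenyl group on N6, the imine nitrogen. The whole step as drawn: `FC(F)(F)[C:9]#[N+:5][S-:1].C/[CH:3]=[N:6]/c1ccc(F)cc1>>C[C@H:3]1[C:9](C(F)(F)F)=[N:5][S:1][N:6]1c1ccc(F)cc1`.

As drawn, from left to right, this step is a 1,3-dipolar cycloaddition of a nitrile sulfide to an imine. This way round is one of two ways in which these two partners could add; calculation alone does not settle which way such partners take in an experiment.

The left side holds two separate molecules. In the nitrile sulfide, C9 is triple-bonded to N5, which carries a formal plus charge, and S1 at the end of the chain carries a formal minus charge. In the imine, C3 is double-bonded to N6, with the methyl group and the aryl group drawn trans across that double bond. The right side holds one neutral molecule, a five-membered ring made of C3, C9, N5, S1 and N6. Two bonds form: C9-C3 joins the two carbons, and S1-N6 joins the sulfur to the imine nitrogen. The new C9-C3 bond puts the carbon bearing the trifluoromethyl group next to the carbon bearing the methyl group, and the new S1-N6 bond puts the nitrogen bearing the aryl group next to sulfur. No drawn bond breaks outright. C9-N5 drops to a double bond, and C3-N6 drops to a single bond. The formal charges on N5 and S1 are gone on the product side. C3 is a stereocentre there, drawn as a single enantiomer.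

The level is B3LYP-D3(BJ)/def2-SVP in the gas phase, for geometries and harmonic frequencies too; the class is one in which two molecules become one; each reaction energy is the difference between the separate, relaxed molecules of the two sides: what the product side has, less what the reactant side has. This step has an electronic reaction energy of -35.6 kcal/mol; with zero-point energy it stands at -31.9 kcal/mol: a correction of +3.7 kcal/mol. The correction is a change in zero-point energy, the energy that every vibration keeps even at absolute zero: two molecules end as one, so free motion has turned into further vibrations, and the product side holds more zero-point energy. Leaving the class aside and counting all 22,029 computed steps in which two molecules become one, none larger than 28 non-hydrogen atoms, the middle one of the corrections is +4.5 kcal/mol; four in five stay between +3.4 kcal/mol and +5.6 kcal/mol; for a step whose class is not counted, that gives: electronic reaction energy plus 4.5 kcal/mol, margin 1.1 kcal/mol. That margin comes from the classes counted, most of them cycloadditions, and holds less often outside them. For the 69 steps counted in this class alone the correction has a median of +3.9 kcal/mol and spans +3.4 kcal/mol to +4.7 kcal/mol in four cases of five; this step's own correction lies inside that range. Knowing the class sharpens the estimate: add 3.9 kcal/mol to the electronic reaction energy of a further step to reach the one with zero-point energy, margin 0.8 kcal/mol, that range's farthest reach from its median; both margins are on the correction between the two kinds of energy, neither on the level's own error. This step by the coarser rule: -31.1 kcal/mol, against -31.9 kcal/mol from the calculation, a gap of 0.8 kcal/mol, inside that rule's margin of 1.1 kcal/mol. The class's rule yields -35.6 kcal/mol plus 3.9 kcal/mol, that is -31.7 kcal/mol, and leaves 0.2 kcal/mol to the computed -31.9 kcal/mol: inside the class's margin of 0.8 kcal/mol; here the class's rule comes nearer. On the same geometries the more reliable ωB97M-V/def2-TZVP gives this step an electronic reaction energy of -45.2 kcal/mol.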